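`[CH2:2]=[NH+:9][CH2-:8].CC/[CH:1]=[CH:6]/C`

Both reactions start from the same dipole, `[CH2:2]=[NH+:9][CH2-:8]`, a three-atom unit in which N9 stands between the methylene end C2 and the carbon C8, with a formal positive charge on N9 and a formal negative charge on C8. It adds across the carbon-carbon double bond of an alkene that carries a methyl group on C6, drawn here for the ethyl member: `[CH2:2]=[NH+:9][CH2-:8].CC/[CH:1]=[CH:6]/C>>CC[C@@H:1]1[CH2:8][NH:9][CH2:2][C@H:6]1C`. The methoxy member uses `C/[CH:6]=[CH:1]/OC` and gives `CO[C@@H:1]1[CH2:8][NH:9][CH2:2][C@H:6]1C`. In each case two bonds form, C2-C6 and C8-C1, and a five-membered ring closes around N9. The one difference is the group on C1, which is ethyl in one member and methoxy in the other. That group sits directly on an atom that gains a bond, and it stands next to C6, the atom that gains the other new bond. C1 thus bears a carbon in the ethyl member and an oxygen in the methoxy member.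

The forecaster reasoned that the methoxy group would donate through its oxygen lone pair much more strongly than an alkyl group. It reasoned that the dipole would act as a nucleophile, with a carbanion-like C8 forced to attack an oxygen-bearing C1. It also expected an added distortion cost from partly decoupling that lone pair from the alkene. The forecaster expected the ethyl member to have the lower barrier, and it guessed a definite size for the gap.

Unless something else is named, barriers are counted from the separated molecules and given in electronic energy, in the gas phase, at ωB97M-V/def2-TZVP//B3LYP-D3(BJ)/def2-SVP. The blind forecast that the ethyl member would have the lower barrier holds: the barrier in electronic energy above the separated molecules at ωB97M-V/def2-TZVP//B3LYP-D3(BJ)/def2-SVP in the gas phase for the ethyl member, 2.5 kcal/mol, is lower than that for the methoxy member, 3.6 kcal/mol. On the size of the difference, the blind forecast of 2.5 kcal/mol for the gap by which the ethyl member would lie below the other, both barriers taken in electronic energy above the separated molecules at ωB97M-V/def2-TZVP//B3LYP-D3(BJ)/def2-SVP in the gas phase, came out 1.4 kcal/mol too large, which counts as a hit. Across the one change on C1, the calculation has it that the barrier in electronic energy above the separated molecules at ωB97M-V/def2-TZVP//B3LYP-D3(BJ)/def2-SVP in the gas phase of the ethyl member lies 1.1 kcal/mol below that of the methoxy member.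

For the transition states themselves, by bond order is meant the Wiberg bond order in the IAO basis, by charge the IAO charge, at B3LYP-D3(BJ)/def2-SVP. The transition state is early in both members. The bond that closes on the varied carbon is C8-C1, and the bond at the methyl-bearing carbon is C2-C6. C2-C6 and C8-C1 are about equally far along at the transition state of the methoxy member, and C8-C1 and C2-C6 are about equally far along at the transition state of the ethyl member. The two members are about the same in the share of its change in bond order that C2-C6 has made and the share of its change in bond order that C8-C1 has made, all at the transition state.

The charges on the reacting carbons set the members apart. At C1, which carries the varied group, the charge on C1 at the transition state of the methoxy member, 0.03 e, is more positive than that at the transition state of the ethyl member, -0.15 e. At C8, its partner in the new bond, the charge on C8 at the transition state of the methoxy member, -0.33 e, is more negative than that at the transition state of the ethyl member, -0.29 e. Turning to the other new bond, at C6, the charge on C6 at the transition state of the methoxy member, -0.20 e, is more negative than that at the transition state of the ethyl member, -0.16 e. Its partner C2 shows a charge of -0.28 e on C2 at the transition state of the methoxy member, and in the ethyl member it shows a charge of -0.30 e on C2 at the transition state of the ethyl member.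

As for where the step ends, the reaction energy in electronic energy between the separate, relaxed molecules of the two sides at ωB97M-V/def2-TZVP//B3LYP-D3(BJ)/def2-SVP in the gas phase for the methoxy member, -70.7 kcal/mol, and that for the ethyl member, -71.5 kcal/mol, are about the same. As a closing computed comparison, the barrier in electronic energy above the separated molecules at B3LYP-D3(BJ)/def2-SVP in the gas phase for the ethyl member, 0.1 kcal/mol, is lower than that for the methoxy member, 1.8 kcal/mol.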